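The reactant `O=[C:3](O)[C:2](O)(O)[CH2:6][OH:7]` can be read atom by atom. C3 is the carbon of a carboxylic acid group, bearing a carbonyl oxygen and a hydroxyl group. Its neighbour C2 carries two hydroxyl groups and is joined on its other side to the methylene carbon C6. C6 in turn bears the hydroxyl oxygen O7. The products are `O[C:2](O)=[CH2:6]` and `O=[C:3](O)[OH:7]`. To get from one side to the other, C3-O7 forms, C2-C3 breaks and C6-O7 breaks, and C2-C6 rises to a double bond. The reacting atoms C3, C2, C6 and O7 form a ring of four atoms at the transition state.

What would one anticipate from these structures alone? The forecaster reasoned that the acid carbon invites attack, so that O7 would lean onto C3 as the opening event. It expected C6-O7 to lengthen only once that contact was made, and it expected C2-C3 to give way in the same closing phase. The forecaster pictured a path in two stages through one transition state, an addition followed by a fragmentation. The forecaster argued that the cleavage of a carbon-oxygen and a carbon-carbon bond would make up the main cost, so that the transition state should lie late. The forecaster judged a four-membered arrangement to be costly, and it expected the two hydroxyl groups on C2 to help only somewhat, so that the barrier should be high.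

Two conventions are needed to follow the path. For the energies, energies are given in electronic energy at B3LYP-D3(BJ)/def2-SVP in the gas phase, unless something else is named, and a barrier is counted from the minimum at the reactant end of the path. For the bonds, by bond order is meant the Wiberg bond order in the IAO basis, by charge the IAO charge.

The place to look on the way up is the contact between O7 and the acid carbon, set beside the two bonds that have to be given up. 27% into the stretch of the path in which the bonds change, the electronic energy at B3LYP-D3(BJ)/def2-SVP in the gas phase stands at 39.4 kcal/mol above the minimum at the reactant end of the path; C3-O7 is 1.78 Å long (bond order 0.34), C2-C3 is 1.56 Å long (0.84), C6-O7 is 1.59 Å long (0.87).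

The next thing to ask is how high the path goes and where its top stands. At the top the calculation finds a barrier in electronic energy above the minimum at the reactant end of the path at B3LYP-D3(BJ)/def2-SVP in the gas phase that comes to 68.7 kcal/mol. A single-point evaluation on the same geometries yields a barrier in electronic energy above the minimum at the reactant end of the path at ωB97M-V/def2-TZVP//B3LYP-D3(BJ)/def2-SVP in the gas phase that comes to 72.2 kcal/mol. Regarding this height, the blind forecast of 52.0 kcal/mol for the barrier in electronic energy above the minimum at the reactant end of the path at B3LYP-D3(BJ)/def2-SVP in the gas phase came out 16.7 kcal/mol too low. On the location of the top, the transition state lies at 60% of the stretch of the path in which the bonds change. The blind forecast that the transition state would be late does not hold: judged by how far the bond changes have come, the transition state is central.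

Do the bonds change one after the other? For one pair the calculation gives an answer: along the path C3-O7 changes before C2-C3. For the pair that shares O7, the blind forecast that C3-O7 would change before C6-O7 along the path has the numbers leaning in its favour: they put C3-O7 ahead on the way up, though not by enough on every measure for a firm call. Concerning the form of the path as a whole, the forecast that the path would run in two stages does not hold: the path has a single stage.

What remains is the product end, where the carbonic acid fragment and the enediol fragment are to be looked at as two separate units, with the same three distances as the guide. 97% into the stretch of the path in which the bonds change, the electronic energy at B3LYP-D3(BJ)/def2-SVP in the gas phase stands at 31.5 kcal/mol above the minimum at the reactant end of the path; C3-O7 is 1.37 Å long (bond order 1.00), C2-C3 is 2.29 Å long (0.06), C6-O7 is 2.31 Å long (0.01).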